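Two bonds have to be made in `Clc1ccc([N:2]=[N+:1]=[N-:5])cc1.CS(=O)(=O)/[CH:3]=[CH:4]/C>>CS(=O)(=O)[C@@H:3]1[N:2](c2ccc(Cl)cc2)[N:1]=[N:5][C@H:4]1C`: N2-C3 and N5-C4. C3-C4 drops to a single bond, and N2-N1 drops to a single bond. Neither molecule loses an atom: everything in the two reactants reappears in the drawn product.

Take the azide. Its three nitrogens form a chain, N2, N1, N5. N2 carries the chlorophenyl ring, N1 in the middle carries the formal positive charge, and N5 at the open end carries the formal negative charge. In the alkene, C3 and C4 are the doubly bonded carbons. C3 carries the methylsulfonyl group, C4 carries a methyl group, and the two groups stand trans across the double bond as drawn.

The product holds a five-membered ring of three nitrogens and two carbons. In it, N2 is bonded to C3, which places the nitrogen with the aryl ring next to the carbon with the sulfonyl group. N5 is bonded to C4, the carbon with the methyl group. N1 gains no new partner and stays between N2 and N5. The chlorophenyl ring, the sulfonyl group and the methyl group come through unchanged as drawn.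

The step drawn here, read from left to right, is a 1,3-dipolar cycloaddition of an azide to an alkene. The path runs in one stage.

Two conventions apply to all that comes now. Unless something else is named, barriers are counted from the complex of the two partners and given in electronic energy, in the gas phase, at B3LYP-D3(BJ)/def2-SVP. Bond orders are Wiberg bond orders in the IAO basis.

Where does the transition state lie on the path? 48% of the stretch of the path in which the bonds change lies before the transition state. The atoms to watch at that point are N2, C3, N5 and C4: once 48% of the stretch of the path in which the bonds change lies behind, the electronic energy at B3LYP-D3(BJ)/def2-SVP in the gas phase has come to 19.6 kcal/mol above the complex of the two partners; N2-C3 measures 2.12 Å (bond order 0.35), N5-C4 measures 2.02 Å (0.43).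

How high is that transition state? The calculation gives a barrier of 19.6 kcal/mol in electronic energy above the complex of the two partners at B3LYP-D3(BJ)/def2-SVP in the gas phase. Beside it stands a barrier of 24.1 kcal/mol in electronic energy above the complex of the two partners at ωB97M-V/def2-TZVP//B3LYP-D3(BJ)/def2-SVP in the gas phase.

How far have the bond changes come at the transition state, taken over all of them? Judged by how far the bond changes have come at the transition state, 39% on average (under 40% early, over 60% late), the transition state is early; the per cent of the stretch says where it lies on the way, which is another measure.

What do N2-C3 and N5-C4 look like past the barrier? Once 76% of the stretch of the path in which the bonds change lies behind, the electronic energy at B3LYP-D3(BJ)/def2-SVP in the gas phase has come to 9.2 kcal/mol above the complex of the two partners; N2-C3 measures 1.86 Å (bond order 0.68), N5-C4 measures 1.68 Å (0.80). The point at 76% of that stretch is not the path's end: its energy stands 26.7 kcal/mol above the minimum at the product end of the path. The step as a whole has a reaction energy that comes to -17.5 kcal/mol in electronic energy between the minima at the two ends of the path at B3LYP-D3(BJ)/def2-SVP in the gas phase.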